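Take the bonds to be made and broken in `C[N+:3](C)([CH2:6][CH3:1])[CH-:5][c:4]1cccc(Cl)c1>>[CH2:1]=[CH2:6].C[N:3](C)[CH2:5][c:4]1cccc(Cl)c1`: H1-C5 has to form, while H1-C1 and C6-N3 have to break. As drawn, from left to right, this step is an alpha',beta elimination of a free ammonium ylide over five centres, the ylide carbon taking the beta hydrogen, giving an alkene and a tertiary amine. What do you have in the reactant, `[CH3:1][CH2:6][N+:3](C)(C)[CH-:5][c:4]1cccc(Cl)c1`? N3 is a positively charged nitrogen with four carbon substituents: two methyl groups, the ethyl group attached through C6, and C5. And C5 itself? That is the ylide carbon, with the formal negative charge, one hydrogen of its own and a bond to C4 of a benzene ring, which carries a chlorine meta to C4. Where does H1 start? It stands on C1, the methyl end of the ethyl group. Walk from H1 along the drawn bonds and you pass C1, C6 and N3 to reach C5. What comes out? You get two molecules. In ethene, `[CH2:1]=[CH2:6]`, C1-C6 rises to a double bond. In the amine, `C[N:3](C)[CH2:5][c:4]1cccc(Cl)c1`, N3 is neutral with three carbon substituents, and C5 now bears two hydrogens, the former H1 among them. Electronic energies in the gas phase, barriers from the reactant at its lowest located minimum; both levels on geometries from B3LYP-D3(BJ)/def2-SVP. At M06-2X/def2-TZVP this step's barrier is 19.2 kcal/mol, at ωB97M-V/def2-TZVP 19.6 kcal/mol: a move by +0.4 kcal/mol. The 35 steps of its class computed alike show +0.5 kcal/mol in the median for that change, eight of ten between -0.1 kcal/mol and +0.8 kcal/mol: this step lies inside that span. In the median the class hardly moves, by +0.5 kcal/mol: what matters is the allowance; on a next step computed alike the M06-2X/def2-TZVP barrier and the class's median together estimate the barrier that ωB97M-V/def2-TZVP would give, allowance 0.6 kcal/mol: no fewer than eight of ten counted steps lay within the allowance. Before anything is added, this step's two barriers stand 0.4 kcal/mol apart; the sum with the median, 19.7 kcal/mol, is 0.1 kcal/mol off, within the allowance. This step is one of the 35 steps counted.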